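The first reaction as drawn is `C=[C:5](C)[NH:8]N.N[CH:10]=[O:13]>>C=[C:5](C)[O:13][C@H:10](N)[NH:8]N`, and the second reaction as drawn is `C[CH3:9].C=[C:7]=[CH:4][CH:2]=[CH2:11]>>C=[C:7](/[CH:4]=[CH:2]\[CH3:11])[CH2:9]C`. A synthetic chemist reads them the way any scheme is read: find the named atoms, compare what each is attached to on the two sides of the arrow, and list what has moved. No formal charge appears anywhere, and no ring appears in any molecule on either side of the arrows.

Start with the first reaction and with what goes in. `C=[C:5](C)[NH:8]N` is a short alkene with a hydrazine arm: its central carbon C5 carries a methyl group, a double bond to a terminal methylene, and the nitrogen N8, and N8 carries a hydrogen and an amino group. It meets formamide, `N[CH:10]=[O:13]`, whose carbon C10 carries a hydrogen and an amino group and is double bonded to the oxygen O13. Read the labels across the arrow and the change is a swap. The bond N8-C5 breaks, and the hydrazine arm moves on to the formamide carbon: N8-C10 forms. C5-O13 forms, and C10-O13 drops to a single bond. The saddle point has the reacting atoms C5, N8, C10 and O13 in a ring of four atoms. Out comes `C=[C:5](C)[O:13][C@H:10](N)[NH:8]N`. C5 still carries its methyl group and its terminal methylene, now with the oxygen O13 in the place of the nitrogen N8. C10 now carries four different groups, namely its hydrogen, its amino group, O13 and N8, and the drawing gives it a fixed handedness. The carbonyl of the start is gone at the end. The methyl group on C5 and both amino groups are bystanders. The hydrogens sit on the methyl group, on the methylene, on the nitrogens and on C10, and each stays on the atom it started on. Each barrier is counted from the separated molecules; all stand at ωB97M-V/def2-TZVP on geometries from B3LYP-D3(BJ)/def2-SVP in the gas phase. Temperature 298.15 K; zero-point and thermal terms from a frequency calculation at B3LYP-D3(BJ)/def2-SVP. For the first reaction, in kcal/mol: 55.9 in electronic energy, 57.5 with zero-point energy, 56.2 as an enthalpy, 70.4 as a free energy (harmonic, 1 atm), 68.7 as a free energy (low modes after Grimme, 1 M).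

Now the second reaction. Ethane, `C[CH3:9]`, goes in, with C9 as one of its carbons and H9 as one of the hydrogens on C9. It meets `C=[C:7]=[CH:4][CH:2]=[CH2:11]`, a chain of five carbons: a terminal methylene double bonded to C7, C7 double bonded to C4, C4 single bonded to C2, and C2 double bonded to the methylene carbon C11. The hydrogens here sit on carbon alone: on ethane, on the terminal methylene, on C4, on C2 and on C11. Across the arrow, C9-H9 breaks. C9-C7 forms, and C11-H9 forms. Along the chain, C7-C4 drops to a single bond, C4-C2 rises to a double bond, and C11-C2 drops to a single bond. The saddle point has the reacting atoms C9, H9, C11, C2, C4 and C7 in a ring of six atoms. Out comes `C=[C:7](/[CH:4]=[CH:2]\[CH3:11])[CH2:9]C`. Ethane is now an ethyl group on C7, and C11 has become a methyl group. C7 keeps its double bond to the terminal methylene, and the chain has two double bonds where it had three, with a single bond between them. For the second reaction, in kcal/mol: 56.4 in electronic energy, 55.2 with zero-point energy, 54.2 as an enthalpy, 65.9 as a free energy (harmonic, 1 atm), 64.2 as a free energy (low modes after Grimme, 1 M). At 298.15 K a move of the standard state from 1 atm to 1 M takes 1.9 kcal/mol (RT ln 24.46) off both free-energy barriers: two molecules become one saddle point in each reaction. What is left of the last step once the standard state is set aside, about +0.2 in the first reaction and about +0.1 kcal/mol in the second, is the low modes' treatment after Grimme.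

Back to the drawings. Each of them has two bonds that form and one that breaks. The first reaction has one further bond that drops to a single bond, and the second reaction has three bonds along the chain whose order changes. The terminal methylene on C5 is there at the start and at the end of the first reaction. The terminal methylene on C7 likewise stays in the second reaction. The atoms at the changing bonds are carbon, nitrogen and oxygen in the first reaction, carbon and hydrogen in the second reaction. The first reaction has a carbonyl at the start, and the second reaction has none. Laid side by side, the two drawings part in many ways, and one of those ways sits at the changing bonds: in the second reaction a hydrogen is among the atoms whose bonds form or break, in the first reaction none is; both start from two molecules and end as one; the two are paired because their electronic barriers lie within 5.0 kcal/mol, their heavy atoms within three, they share no molecule and are not of one class. In electronic energy the two barriers lie within 1.0 kcal/mol of each other; in free energy (low modes after Grimme, 1 M) the first reaction's is the higher by 4.5 kcal/mol. Zero-point energy changes the first reaction's barrier less the second's by +2.8, the step to enthalpy by -0.3, the step to free energy by +2.5 and the last step by 0.0 kcal/mol: +5.0 kcal/mol in all, from -0.5 kcal/mol in electronic energy to +4.5 kcal/mol in free energy (low modes after Grimme, 1 M); a plus raises the first reaction's barrier against the second's. The largest of the four parts is that of zero-point energy; among pairs of this kind (a hydrogen at the changing bonds in one reaction alone; both from two molecules to one) chosen as this one is, computed alike, in which one step leads at all, it is that step in 57 of every 100. Adding zero-point energy moves the second reaction's barrier by -1.2 and the first reaction's by +1.6 kcal/mol: the second reaction's step is the lower.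

In the second reaction as drawn, C9-H9 is a bond of ethane, joining the hydrogen H9 to the carbon C9, and it breaks. The drawings show eleven bonds to hydrogen at the start of the first reaction and twelve at the start of the second. Above 2,500 cm-1 the first reaction has eleven modes in the two separate molecules and eleven at the saddle point, the second twelve and eleven; in both the first count equals the number of bonds to hydrogen atoms; the second reaction has one such mode fewer at its saddle point and one bond to hydrogen that breaks, C9-H9; the first reaction has none fewer and none that breaks. The first reaction's zero-point step has -0.7 from the modes above 2,500 cm-1 and +2.3 kcal/mol from all other modes together, the second's -4.5 and +3.3 kcal/mol: the part of the modes above 2,500 cm-1 is the lower in the second reaction. The zero-point step is the lower where a hydrogen is among the atoms whose bonds form or break, as in 67 of 100 pairs of this kind; here every pair of the kind is counted, whichever step leads, and only the two zero-point steps are compared. In the second reaction one stretch of a bond to hydrogen, a mode above 2,500 cm-1, is there in the two separate molecules and not at the saddle point: that of the bond that breaks; its zero-point energy comes off the barrier; of the gap of 3.8 kcal/mol that the modes above 2,500 cm-1 put between the two zero-point steps, all other modes together close 1.0 kcal/mol again.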